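Student: Which bonds have to be made and broken in `C/[N:2]=[N+:7](\C)[N-:1]C(=O)C(F)(F)F.C[C:4]#[C:9]C>>C[N:2]1[N:7](C)[N:1](C(=O)C(F)(F)F)[C:9](C)=[C:4]1C`?

Tutor: The two bonds to make are N2-C4 and N1-C9. As drawn, no bond breaks: N2-N7 drops to a single bond, and C4-C9 drops to a double bond. As drawn, from left to right, this step is a 1,3-dipolar cycloaddition of an azimine to an alkyne.

Take the azimine `C/[N:2]=[N+:7](\C)[N-:1]C(=O)C(F)(F)F` from one end of its chain of three nitrogens. N2 bears a methyl group and is double-bonded to N7. N7 bears the second methyl group and a positive formal charge, and it is singly bonded to N1. N1 carries the negative formal charge and a trifluoroacetyl group, attached through the carbonyl carbon, whose other neighbour is the carbon with the three fluorines.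

The alkyne `C[C:4]#[C:9]C` is a chain of four carbons: C4 and C9 share the triple bond, and each bears one methyl group. Both alkyne carbons carry the same group, so swapping which carbon meets which end of the nitrogen chain draws the same product.

That product, `CC1=C(C)N(C(=O)C(F)(F)F)N(C)N1C`, is a five-membered ring of the three nitrogens and the two former alkyne carbons. No atom in it carries a formal charge.

Nothing was optimised in a solvent model: the gas-phase geometries are kept, and the energy in such a model is computed on them as they are; the level is B3LYP-D3(BJ)/def2-SVP throughout, and the kind of energy is electronic; every barrier is taken from the separated molecules. This step's barrier is 13.3 kcal/mol in a conductor-like polarizable continuum model of acetonitrile and 13.0 kcal/mol in the SMD (solvation model based on density) continuum model of acetonitrile; that makes a shift of -0.3 kcal/mol. In the class as counted, 418 steps, the median shift of the barrier is -1.0 kcal/mol; eight of ten lie between -1.5 kcal/mol and -0.5 kcal/mol; this step is one of the counted; it lies above that span. With a further step of the class in view, the estimate of the barrier in the SMD model of acetonitrile is the value in the conductor-like model of acetonitrile less 1.0 kcal/mol; the margin that goes with the estimate is 0.5 kcal/mol (so far does the span reach from its median); what the margin covers is the shift's spread among the counted steps, not a model's error. On the present step 13.3 kcal/mol less 1.0 kcal/mol comes out at 12.3 kcal/mol, and the calculation in the SMD model of acetonitrile has 13.0 kcal/mol, and that leaves 0.7 kcal/mol, outside the margin; without the 1.0 kcal/mol of the rule the gap is 0.3 kcal/mol, the smaller of the two: here the 1.0 kcal/mol takes the estimate further off.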